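What could the forecaster see, and what not? It saw the drawn structures, the bonds that change, the method and the medium; it saw no energy, no length and no bond order. The open chain is `c1cc([C:4](/[CH:6]=[CH:9]\[CH:2]=[CH2:7])=[O:1])ccn1` and the ring is `c1cc([C:4]2=[CH:6][CH:9]=[CH:2][CH2:7][O:1]2)ccn1`. Anyone can read off the drawing that a single new bond, C7-O1, forms. The ring that results has six members, and a pyridyl group stands on C4. Along the chain, C7-C2 drops to a single bond. C2-C9 rises to a double bond. C9-C6 drops to a single bond. C6-C4 rises to a double bond. C4-O1 drops to a single bond.

The forecaster reasoned that the chain is already cis at its inner double bond and that only rotations about single bonds would be needed to bring the two ends into reach. It expected this folding to add to a barrier counted from the lowest minimum. The forecaster thought that the pyridyl group would weaken the oxygen as the attacking end, which should raise the barrier somewhat. The forecaster assumed a reaction energy close to nothing, and it reasoned that the transition state would therefore be central. For the forming bond it expected a distance beyond that of the finished bond yet within bonding reach, and it argued that an oxygen terminus should make the distance shorter than in an all-carbon closure.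

What has to be known first is whether there is anything between the two ends of the path. In the calculation the path has a single stage, and the saddle point has a single imaginary frequency of 456i cm-1. How close have the two ends come there? The optimised structure has C7-O1 measuring 1.98 Å at the transition state, to be set beside C7-O1 measuring 1.43 Å at the product end of the path. On this distance, the blind forecast of 2.05 Å for C7-O1 at the transition state was 0.07 Å too long, which counts as a hit.

A length alone does not say how much bond there is, and a convention is needed: bond orders are Wiberg bond orders in the IAO basis and charges are IAO charges, at B3LYP-D3(BJ)/def2-SVP. The new bond shows a C7-O1 bond order of 0.38 at the transition state, and C7-O1 has made 37% of its change in bond order. The carbonyl end keeps a C4-O1 bond order of 1.50, next to a C6-C4 bond order of 1.27. Along the carbon chain stand a C7-C2 bond order of 1.44, a C2-C9 bond order of 1.41 and a C9-C6 bond order of 1.43. As to where the saddle point lies on the path, the blind forecast that the transition state would be central does not hold: this is an early transition state.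

How high is it, and counted from where? The convention comes before the energy: unless something else is named, an energy here is an electronic energy at ωB97M-V/def2-TZVP on geometries from B3LYP-D3(BJ)/def2-SVP in the gas phase, and a barrier is counted from the reactant at its lowest located minimum. Across the whole step the computation finds a reaction energy of -3.9 kcal/mol in electronic energy between the separate, relaxed molecules of the two sides at ωB97M-V/def2-TZVP//B3LYP-D3(BJ)/def2-SVP in the gas phase. At this level the step is more downhill than the forecaster assumed. The climb itself is a barrier in electronic energy above the reactant at its lowest located minimum at ωB97M-V/def2-TZVP//B3LYP-D3(BJ)/def2-SVP in the gas phase that comes to 21.8 kcal/mol. The blind forecast of 24.0 kcal/mol for the barrier in electronic energy above the reactant at its lowest located minimum at ωB97M-V/def2-TZVP//B3LYP-D3(BJ)/def2-SVP in the gas phase was 2.2 kcal/mol too high.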